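`O(C[CH:1]=[CH2:5])c1[c:6]c(c(O)cc1C(c1ccccc1)(C)C)C(C)(C)c1ccccc1`

Two bonds carry this step, C1-C6 and C5-C1, as the drawn reaction shows: `O(C[CH:1]=[CH2:5])c1[c:6]c(c(O)cc1C(c1ccccc1)(C)C)C(C)(C)c1ccccc1>>O1c2c(C(C)(C)c3ccccc3)cc(O)c(C(C)(C)c3ccccc3)[c:6]2[C@@H:1]([CH2:5])C1`. C1-C6 forms, and C5-C1 falls to a single bond. What happens here is a closure of a five-membered ring by an aryl radical at an allyl group.

What sits around the reacting atoms? C6 is the radical carbon of the aromatic ring. One ring neighbour of C6 bears the ether oxygen of the allyl group; the other bears a carbon with two methyl groups and a phenyl group. C1 carries one hydrogen and is joined to the methylene next to that oxygen. C5 is the terminal methylene of the allyl group, and in the product it is the radical centre, attached to C1.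

How far apart do C1 and C6 stand at the transition state, and how much has C5-C1 stretched there? The computed structure shows C1-C6 at 2.26 Å in the transition state and a C5-C1 distance of 1.35 Å in the transition structure. Set against these stand a C5-C1 distance of 1.32 Å at the start of the path, a C5-C1 distance of 1.49 Å at the path's end and a C1-C6 distance of 1.53 Å at the path's product end.

What does reaching this structure cost in energy? For the energies here, gas-phase electronic energy is meant, measured from the minimum on the reactant side. Both geometries and energies were obtained with OrbMol v2, which is a neural network potential. The climb to the transition state comes out as a barrier of 6.9 kcal/mol. The path was traced from a single starting conformer.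

And how does the product side compare with the reactant side? The closure comes with a reaction energy of -28.0 kcal/mol, from one end of the path to the other. The potential aims to copy ωB97M-V with def2-TZVPD.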